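`C[C:4](O)=[O:7].C/[CH:1]=[CH:3]/N`

C4-C3, O7-C1, C3-C1 and C4-O7: which of these bonds have to be made, and which have to be reduced to single bonds, in `C[C:4](O)=[O:7].C/[CH:1]=[CH:3]/N>>C[C:4]1(O)[O:7][CH:1](C)[CH:3]1N`? In this step, as in every member of its class, a carbon-carbon bond forms, a carbon-oxygen bond forms, a carbon-carbon double bond becomes a single bond and a carbon-oxygen double bond becomes a single bond; the members are steps that start from two molecules, all from a public data set and recomputed here. In the steps of one class the same bonds change and the same ones share an atom; the members have at most 10 non-hydrogen atoms.

What are the two molecules? The one on the left is acetic acid. Its carbon C4 carries a methyl group and a hydroxyl group, and a double bond joins it to O7. The other is an enamine with a chain of three carbons. A double bond joins C1 and C3, and each of these two atoms bears one hydrogen. C1 also bears a methyl group and C3 an amino group, and these two groups are drawn trans across the double bond.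

Which atoms become partners? C4-C3 forms, joining the acid carbon to the carbon with the amino group. O7-C1 forms, joining the carbonyl oxygen to the carbon with the methyl group. C3-C1 drops to a single bond, and C4-O7 drops to a single bond.

What is new in the product? It is an oxetane, with a four-membered ring of three carbons and one oxygen. On this ring, C4 bears a methyl group and a hydroxyl group, C1 a methyl group and a hydrogen, and C3 an amino group and a hydrogen, while O7 is bonded to C4 and C1.

The two barriers told here count from the separated molecules; in this class two molecules meet at the saddle point; all at B3LYP-D3(BJ)/def2-SVP in the gas phase, the geometries and harmonic frequencies too. To the electronic barrier is added the change in zero-point energy, the energy that a molecule's vibrations keep even at absolute zero. For this step the calculation gives 63.4 kcal/mol in electronic energy and 64.0 kcal/mol with zero-point energy: its correction is +0.6 kcal/mol. 181 steps counted for the class: a median correction of +1.0 kcal/mol, four in five between +0.1 kcal/mol and +2.0 kcal/mol; this step's correction lies inside that range. For a further step of the class: its electronic barrier plus 1.0 kcal/mol, margin 1.0 kcal/mol: enough in at least four of five counted steps. Here: 64.4 kcal/mol by the sum, 64.0 kcal/mol by the calculation: 0.4 kcal/mol apart, inside the margin.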